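`CC/[CH:7]=[N+:1](/C)[CH2-:5].CCO[C:8]#[CH:2]`

The ring of atoms in which the bonds change has five members, N1, C5, C2, C8 and C7, and the step as drawn brings them in from two molecules: `CC/[CH:7]=[N+:1](/C)[CH2-:5].CCO[C:8]#[CH:2]>>CCO[C:8]1=[CH:2][CH2:5][N:1](C)[C@@H:7]1CC`. As drawn, from left to right, this step is a 1,3-dipolar cycloaddition of an azomethine ylide to an alkyne.

On the left stands the ylide `[CH2-:5]/[N+:1](C)=[CH:7]\CC`, which supplies three of these atoms in an open chain. C7 bears an ethyl group and is doubly bonded to N1, and N1 bears a methyl group and the formal positive charge. C5 is a methylene end with the formal negative charge, singly bonded to N1, and the ethyl group lies on the same side of the C7-N1 double bond as C5. The alkyne `[CH:2]#[C:8]OCC` supplies the other two atoms: C8 bears the ethoxy group, and C2 is the terminal carbon, with one hydrogen.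

On the right stands one neutral molecule, `CCO[C:8]1=[CH:2][CH2:5][N:1](C)[C@@H:7]1CC`, a five-membered ring that contains one nitrogen. Two bonds are new on this side: C7-C8 forms between the carbons bearing the ethyl and ethoxy groups, and C5-C2 forms between the methylene end and the terminal alkyne carbon. The drawing marks no bond as broken outright. C7-N1 drops to a single bond, and C8-C2, triple in the alkyne, is the one double bond of the ring. C7 is a stereocentre in the product, drawn in one configuration.

Both reaction energies are taken between the separate, relaxed molecules of the two sides, the reactant side's energy being taken off the product side's; the level is B3LYP-D3(BJ)/def2-SVP in the gas phase, for geometries and harmonic frequencies too; the class is one in which two molecules become one; 298.15 K, every species an ideal gas at 1 atm. A correction of +19.8 kcal/mol leads from this step's reaction energy of -95.7 kcal/mol in electronic energy to -75.9 kcal/mol in free energy. +15.6 kcal/mol is the entropy term by itself: two freely moving molecules have become one, which trades translation and rotation for vibration; zero-point energy and thermal enthalpy make up the other +4.2 kcal/mol of the correction. Over all 22,021 computed steps in which two molecules become one, whatever their class, none larger than 28 non-hydrogen atoms, the corrections have their median at +18.1 kcal/mol; +16.1 kcal/mol to +19.7 kcal/mol holds four in five; so a step of no known class is estimated by its electronic reaction energy plus 18.1 kcal/mol, with 2.0 kcal/mol as the margin. That margin comes from the classes counted, most of them cycloadditions, and does not hold for every class: many steps that join two molecules add only about 15 kcal/mol. In this class by itself 482 steps are counted: a median correction of +17.9 kcal/mol, with four in five from +16.3 kcal/mol to +19.5 kcal/mol; this step lies over that range. The reaction energy in free energy of a further step of this class is estimated by its electronic reaction energy plus 17.9 kcal/mol, the margin being 1.6 kcal/mol, as far as that range reaches from the median; both margins are on the correction between the two kinds of energy, neither on the level's own error. On this step, by the count of molecules alone, -95.7 kcal/mol plus 18.1 kcal/mol gives -77.6 kcal/mol, 1.7 kcal/mol from the computed -75.9 kcal/mol: inside the count's margin of 2.0 kcal/mol. The class's rule on this step: -95.7 kcal/mol plus 17.9 kcal/mol gives -77.8 kcal/mol, 1.9 kcal/mol from the computed -75.9 kcal/mol, outside the class's margin of 1.6 kcal/mol; here the coarser rule comes nearer.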